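What happens to this molecule along the reaction path, and how high is the barrier?

Let us read the drawing carefully, and leave the numbers for later. The reaction as drawn is `CS[C:4](=[S:9])[O:1][C@@H:6](C)[CH2:2]CCOC(C)=O>>CS[C:4]([SH:9])=[O:1].CC(=O)OCC/[CH:2]=[CH:6]\C`. On the left, C6 carries a methyl group and a hydrogen, and it is bonded to O1. O1 is joined to C4, which has a double bond to S9 and also bears a methylthio group. Next to C6 stands C2, which holds H2 and a chain of two methylene groups ending in an acetate ester. As drawn, from left to right, this step is a Chugaev elimination.

The drawing tells us which bonds must change: H2-S9 forms, H2-C2 breaks, and C6-O1 breaks. C2-C6 rises to a double bond, O1-C4 rises to a double bond, and C4-S9 drops to a single bond. At the transition state, S9, C4, O1, C6, C2 and H2 form a ring of six atoms.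

What would one expect from these structures alone? The forecaster reasoned that nothing would leave as a separate ion, so it expected a path in one stage through a single transition state. The forecaster argued that C6 with its methyl group could carry a partial positive charge as C6-O1 stretched. It expected that stretching to be the leading motion. It expected H2-S9 to lag because the large sulfur should be well placed only once the ring had tightened. It expected the transition state to be central. The forecaster reasoned that the soft sulfur and the weak carbon-oxygen bond would keep the barrier down.

Now follow the path from the reactant end. Unless something else is named, barriers are counted from the minimum at the reactant end of the path and given in electronic energy, in the gas phase, at B3LYP-D3(BJ)/def2-SVP. The charges are IAO charges and the bond orders are of Wiberg's kind, in the IAO basis. Watch C6-O1, H2-C2 and H2-S9 here: at 24% of the stretch of the path in which the bonds change, the electronic energy at B3LYP-D3(BJ)/def2-SVP in the gas phase is 28.5 kcal/mol above the minimum at the reactant end of the path, with H2-S9 at 2.13 Å (bond order 0.08), H2-C2 at 1.11 Å (0.83), C6-O1 at 1.82 Å (0.61).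

Do the bonds change together or one after the other? The blind forecast that the path would run in one stage holds: along the path the bonds change in one stage. The forecast that C6-O1 would change before H2-S9 along the path holds: along the path C6-O1 changes before H2-S9. In figures, C6-O1 has made half of its change by 41% of the stretch of the path in which the bonds change, and H2-S9 has made half of its change by 66% of that stretch. Set beside the other bond to H2, along the path C6-O1 changes before H2-C2.

Where does the transition state lie? The transition state comes at 58% of the stretch of the path in which the bonds change. For its character, the blind forecast that the transition state would be central holds: at the transition state the three forming and breaking bonds stand, on average, at 46% of their change in bond order; under 40% counts as early and over 60% as late, so it is central; the per cent of the stretch measures something else, the place on the way.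

How high is the barrier? The calculation gives a barrier of 41.3 kcal/mol at ωB97M-V/def2-TZVP//B3LYP-D3(BJ)/def2-SVP in the gas phase, in electronic energy, above the minimum at the reactant end of the path. Beside it stands a barrier of 36.1 kcal/mol at B3LYP-D3(BJ)/def2-SVP in the gas phase, in electronic energy, above the minimum at the reactant end of the path. The blind forecast of 36.0 kcal/mol for the barrier in electronic energy above the minimum at the reactant end of the path at B3LYP-D3(BJ)/def2-SVP in the gas phase was 0.1 kcal/mol too low, which counts as a hit.

Now turn again to H2-S9, H2-C2 and C6-O1: at 97% of the stretch of the path in which the bonds change, the electronic energy at B3LYP-D3(BJ)/def2-SVP in the gas phase is 20.6 kcal/mol above the minimum at the reactant end of the path, with H2-S9 at 1.36 Å (bond order 0.89), H2-C2 at 1.98 Å (0.06), C6-O1 at 2.45 Å (0.03). The point at 97% of that stretch is not the path's end: its energy stands 9.8 kcal/mol above the minimum at the product end of the path. The step comes with a 10.8 kcal/mol reaction energy at B3LYP-D3(BJ)/def2-SVP in the gas phase, in electronic energy, between the minima at the two ends of the path.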